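`C[SiH:8](C)[CH2:5]/[CH:3]=[CH:9]/c1cccc(C#N)c1>>C[SiH:8](C)[C@@H:9](c1cccc(C#N)c1)[CH:3]=[CH2:5]`

`CC(C)(C)/[CH:9]=[CH:3]/[CH2:5][SiH:8](C)C>>CC(C)(C)[C@H:9]([SiH:8](C)C)[CH:3]=[CH2:5]`

One class holds both reactions shown: taken from left to right as drawn, either one is a 1,3-silyl shift of an allylsilane.

The single change between the two structures is the group on C9: a 3-cyanophenyl ring in the 3-cyanophenyl member, a tert-butyl group in the tert-butyl member. On the left-hand side of each reaction stands an allylsilane, with a dimethylsilyl group on the methylene carbon C5, C5 bonded to C3, and a double bond between C3 and C9. On the right-hand side stands its isomer, with the dimethylsilyl group on C9 and a terminal vinyl group, made up of C3 and C5, on that same carbon. In both members Si8-C9 is the new bond and Si8-C5 is lost. C5-C3 rises to a double bond, and C3-C9 drops to a single bond. The varied group sits directly on C9, an atom whose bonds change, on both sides: on the left-hand side on a carbon of the double bond, on the right-hand side on the carbon that bears silicon and the vinyl group. In the 3-cyanophenyl member a ring carbon is bonded to C9, and the cyano group stands further off, meta to that ring carbon. In the tert-butyl member a quaternary carbon with three methyl groups is bonded to C9.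

The four reaction energies are computed at B3LYP-D3(BJ)/def2-SVP for the gas phase; a reaction energy is, for both members, the difference between the reactant and the product, each at its lowest located minimum, left-hand side subtracted from right-hand side; neither kind of energy has structures of its own: structures and harmonic frequencies are those of B3LYP-D3(BJ)/def2-SVP; lower means more negative or less positive, and a lower member is named only where the two differ by more than 1.0 kcal/mol; in the free energies the temperature is 298.15 K and each molecule is an ideal gas at 1 atm. The reaction energies in electronic energy are 5.4 kcal/mol (the 3-cyanophenyl member) and 4.2 kcal/mol (the tert-butyl member), so that the tert-butyl member lies 1.2 kcal/mol lower. The 3-cyanophenyl member's reaction energy in free energy amounts to 5.8 kcal/mol, the tert-butyl member's to 5.8 kcal/mol: to the tenth the two values agree, too close to call. Run the tert-butyl member's reaction forwards and the 3-cyanophenyl member's backwards, on paper: the energy of that exchange is the tert-butyl member's reaction energy less the 3-cyanophenyl member's. The shifts from electronic energy to free energy are +0.4 kcal/mol (the 3-cyanophenyl member) and +1.6 kcal/mol (the tert-butyl member); the difference reads -1.2 kcal/mol in electronic energy and 0.0 kcal/mol in free energy and so changes by 1.2 kcal/mol. In this class, where 241 pairs of 183 reactions are counted, by size, reaction energies shift by 0.4 kcal/mol in the median and differences change by 0.4 kcal/mol; eight in ten differences change by no more than 0.9 kcal/mol; a lower member is named in electronic energy in 133 pairs; in free energy that member stays lower in 111, gives way in none, and the call is too close in 22; this pair is part of that count. If a further pair from the class is to be judged, take the difference as it stands in electronic energy and use that value in free energy: eight pairs out of ten stay within 0.9 kcal/mol; of the 133 ranked pairs the ranking survives in 111; in this class one reaction energy alone shifts no more than a difference changes: 0.4 kcal/mol against 0.4 kcal/mol in the median; the 0.9 kcal/mol reflects how the differences scatter, not how accurate the harmonic treatment is. In this pair the difference changes by 1.2 kcal/mol, outside the rule's 0.9 kcal/mol; the tert-butyl member lies lower in electronic energy, while in free energy no lower member can be named.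

How often such an estimate holds was counted on some computed cases of the class; for further cases it may hold less often.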